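Two molecules, the diene `Br/[CH:8]=[CH:1]/[CH:9]=[CH2:2]` and the dienophile `C[C:4](C=O)=[CH2:5]`, are the common start of four rival paths. The diene carries bromine on C8 and ends in a methylene carbon, C2. The dienophile has a methyl and a formyl group on C4 and ends in a methylene carbon, C5. On every path C2 and C8 each bind one of the carbons C4 and C5, and a ring of six atoms closes.

The paths differ in the pairing. On the ortho paths, as in `Br/[CH:8]=[CH:1]/[CH:9]=[CH2:2].C[C:4](C=O)=[CH2:5]>>C[C@:4]1(C=O)[C@@H:8](Br)[CH:1]=[CH:9][CH2:2][CH2:5]1`, C2-C5 and C8-C4 form, and the carbon bearing bromine ends up bonded to the carbon bearing the methyl and formyl groups. On the meta paths, as in `Br/[CH:8]=[CH:1]/[CH:9]=[CH2:2].C[C:4](C=O)=[CH2:5]>>C[C@:4]1(C=O)[CH2:2][CH:9]=[CH:1][C@H:8](Br)[CH2:5]1`, the new bonds are C2-C4 and C8-C5, and C5 stands between C4 and C8 in the ring. Each pairing comes in two forms: endo when the formyl group points towards the diene's two inner carbons, exo when it points away from them. That makes four names: endo ortho, exo meta, endo meta and exo ortho. The ortho pairing leads to `C[C@@:4]1(C=O)[CH2:5][CH2:2][CH:9]=[CH:1][C@@H:8]1Br` on the endo path and `C[C@:4]1(C=O)[CH2:5][CH2:2][CH:9]=[CH:1][C@@H:8]1Br` on the exo path. The meta pairing leads to `C[C@@:4]1(C=O)[CH2:2][CH:9]=[CH:1][C@H:8](Br)[CH2:5]1` on the endo path and `C[C@:4]1(C=O)[CH2:2][CH:9]=[CH:1][C@H:8](Br)[CH2:5]1` on the exo path. In the drawn products C9-C1 rises to a double bond, while C2-C9, C1-C8 and C4-C5 each drop to a single bond.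

For what comes, by bond order is meant the Wiberg bond order in the IAO basis, by charge the IAO charge, at B3LYP-D3(BJ)/def2-SVP. How high is the barrier on each path, and does the pairing or the endo and exo name separate the paths? At each transition state, which new bond has come further? And what differs at C8, the carbon bearing bromine?

The optimised saddle point of the ortho pairing in its endo form shows lengths of 2.02 Å for C2-C5 and 2.70 Å for C8-C4 at the transition state of the endo ortho path. The next path carries the meta pairing, and its saddle point shows lengths of 2.49 Å for C2-C4 and 2.09 Å for C8-C5 at the transition state of the exo meta path. Its endo counterpart comes to lengths of 2.49 Å for C2-C4 and 2.10 Å for C8-C5 at the transition state of the endo meta path. Back on the ortho pairing, the remaining path shows lengths of 2.02 Å for C2-C5 and 2.69 Å for C8-C4 at the transition state of the exo ortho path.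

Turning to energies, here the level is ωB97M-V/def2-TZVP//B3LYP-D3(BJ)/def2-SVP in the gas phase, energies are told in electronic energy and a barrier is measured from the separated molecules, save where something else is named. In the calculation the four paths stand in rising order of the barrier in electronic energy above the separated molecules at ωB97M-V/def2-TZVP//B3LYP-D3(BJ)/def2-SVP in the gas phase: the endo ortho path, 18.5 kcal/mol, and the exo ortho path, 19.1 kcal/mol, about the same; the endo meta path, 20.4 kcal/mol, and the exo meta path, 20.6 kcal/mol, about the same. Within the ortho pairing, the barrier in electronic energy above the separated molecules at ωB97M-V/def2-TZVP//B3LYP-D3(BJ)/def2-SVP in the gas phase of the endo ortho path and that of the exo ortho path lie 0.6 kcal/mol apart, which counts as about the same. The endo ortho path and the exo ortho path lie too close to name a winner. Across the two pairings, the barrier in electronic energy above the separated molecules at ωB97M-V/def2-TZVP//B3LYP-D3(BJ)/def2-SVP in the gas phase of the endo meta path lies 1.9 kcal/mol above that of the endo ortho path. On the same comparison, the barrier in electronic energy above the separated molecules at ωB97M-V/def2-TZVP//B3LYP-D3(BJ)/def2-SVP in the gas phase of the exo meta path lies 2.1 kcal/mol above that of the endo ortho path. The four reactions as a whole stand in rising order of the reaction energy in electronic energy between the separate, relaxed molecules of the two sides at ωB97M-V/def2-TZVP//B3LYP-D3(BJ)/def2-SVP in the gas phase: the exo meta path, -45.1 kcal/mol, and the endo meta path, -44.7 kcal/mol, and the exo ortho path, -44.3 kcal/mol, and the endo ortho path, -44.2 kcal/mol, about the same.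

What separates the transition states themselves? On the ortho pairing, C2-C5 is further along than C8-C4 at the transition state of the endo ortho path, and at the transition state of the exo ortho path, C8-C4 is less advanced than C2-C5. On the meta pairing, at the transition state of the endo meta path, C8-C5 is further along than C2-C4, and at the transition state of the exo meta path, C2-C4 is less advanced than C8-C5. As for the place along the path, the transition state is early in all four paths.

C8 binds C4 on the ortho pairing and C5 on the meta pairing. The calculation places the paths in rising order of the charge on C8 at the transition state: the endo ortho path, -0.20 e, and the exo ortho path, -0.20 e, about the same; the endo meta path, -0.16 e, and the exo meta path, -0.16 e, about the same. Does the charge on C8 at the transition state go along with the barrier across the four paths?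

Among the four paths, in every pair that differs in both, the lower barrier in electronic energy above the separated molecules at ωB97M-V/def2-TZVP//B3LYP-D3(BJ)/def2-SVP in the gas phase goes with the more negative charge on C8 at the transition state.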